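`[CH2:6]1[C@H:5]([C:3](N2CCc3nc(C#Cc4ccccc4)sc3C2)=O)[CH2:1][C@H:8]([CH2:2][CH2:4]1)[CH3:7]`

The part that moves is the ring C8-C2-C4-C6-C5-C1 in this amide: `[CH2:6]1[C@H:5]([C:3](N2CCc3nc(C#Cc4ccccc4)sc3C2)=O)[CH2:1][C@H:8]([CH2:2][CH2:4]1)[CH3:7]`. C1 lies between the two substituted ring carbons, C5 and C8, and the amide nitrogen sits in a ring fused to a thiazole that carries a phenyl alkyne. The motion is a cyclohexane ring leaving its chair. A chair stands at the start and a twist-boat at the end. The chair is the one in which C7 on C8 is equatorial and C3 on C5 is axial. The neural network potential OrbMol v2 yielded both energies and geometries.

The forecaster read C5 and C8 as ring atoms separated by C1 and took the starting chair for the trans arrangement, with the methyl equatorial and the amide carbonyl axial. It began from bare cyclohexane, for both the climb to a half-chair-like barrier and the twist-boat beyond it, and meant to adjust those baselines for the substituents. The axial carbonyl on C5 looked like the main disturbance: its contacts with axial ring hydrogens already raised the start above an all-equatorial chair, and leaving the chair would relieve part of that strain as C3 swung toward a pseudo-equatorial or isoclinal position. The tertiary amide with its thiazole-containing bicycle and phenyl alkyne lay far off and seemed free to rotate out of the way, adding little beyond a small change in dispersion. The methyl on C8 looked able to stay roughly pseudo-equatorial in a well-chosen twist form at little cost. Eclipsing along C2-C4-C6 seemed to dominate the barrier, with the transition region flattening the side of the ring away from the substituents, and the forecaster placed the barrier slightly below the parent value. It placed the twist-boat above the start by somewhat less than the parent gap.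

Now to the calculated path. Gas-phase electronic energy is meant, counted from the starting minimum. From the chair, the ring meets a barrier of 9.9 kcal/mol. The barrier comes from one initial conformer. The guess for the barrier, 9.7 kcal/mol, was 0.2 kcal/mol too low. The second minimum sits 4.2 kcal/mol above the first. On end minus start the forecaster said 4.3 kcal/mol, which is 0.1 kcal/mol too high. The potential imitates ωB97M-V with def2-TZVPD. The path also has a barrier of 5.7 kcal/mol for the way back. The total pucker of the ring moves from 0.55 Å through 0.58 Å at the saddle point to 0.78 Å. Whether this chair is the lower of the two was not computed. Other ways out of this chair, and the other chair, were not computed.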